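`CC(C)[N:9]=[N+:3]=[N-:5].C[C:2](C)=[CH:1]CC#N`

Begin with the ring of five reacting atoms at the saddle point, N9, N3, N5, C1 and C2, in this reaction: `CC(C)[N:9]=[N+:3]=[N-:5].C[C:2](C)=[CH:1]CC#N>>CC(C)[N:9]1[N:3]=[N:5][C@@H:1](CC#N)[C:2]1(C)C`. As drawn, from left to right, this step is a 1,3-dipolar cycloaddition of an azide to an alkene.

What can you read off the drawing? N9 carries the isopropyl group, C2 carries two methyl groups, and C1 carries a hydrogen and a methylene group with the cyano group on it. Which bonds must change? N9-C2 and N5-C1 are the new bonds. N9-N3 drops to a single bond, and C2-C1 drops to a single bond.

Two questions stay open. How high is the barrier on this path? And how far does that number differ from one level to another? The level is B3LYP-D3(BJ)/def2-SVP in the gas phase, the energies are given in electronic energy and a barrier is counted from the separated molecules, unless something else is named. The saddle point and the minima on both sides were optimised at B3LYP-D3(BJ)/def2-SVP, and every other level you meet here is a single point on those geometries.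

You start from an 11.9 kcal/mol barrier at B3LYP-D3(BJ)/def2-SVP in the gas phase, in electronic energy, above the separated molecules. Keep the structures, change the level, and the calculation gives a 23.0 kcal/mol barrier at B3LYP/def2-SVP//B3LYP-D3(BJ)/def2-SVP in the gas phase, in electronic energy, above the separated molecules. Another single point brings a 17.5 kcal/mol barrier at B3LYP-D3(BJ)/def2-TZVP//B3LYP-D3(BJ)/def2-SVP in the gas phase, in electronic energy, above the separated molecules. Next in the series comes a 12.1 kcal/mol barrier at PBE0-D3(BJ)/def2-SVP//B3LYP-D3(BJ)/def2-SVP in the gas phase, in electronic energy, above the separated molecules. Two single points remain. The first of them yields a 15.9 kcal/mol barrier at M06-2X/6-31G(d)//B3LYP-D3(BJ)/def2-SVP in the gas phase, in electronic energy, above the separated molecules. The second yields a 21.7 kcal/mol barrier at M06-2X/def2-TZVP//B3LYP-D3(BJ)/def2-SVP in the gas phase, in electronic energy, above the separated molecules.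

What about the two ends of the step? Take the levels in the same order. You start here from a -29.2 kcal/mol reaction energy at B3LYP-D3(BJ)/def2-SVP in the gas phase, in electronic energy, between the separate, relaxed molecules of the two sides. The next entry is a -18.7 kcal/mol reaction energy at B3LYP/def2-SVP//B3LYP-D3(BJ)/def2-SVP in the gas phase, in electronic energy, between the separate, relaxed molecules of the two sides. Then you meet a -21.4 kcal/mol reaction energy at B3LYP-D3(BJ)/def2-TZVP//B3LYP-D3(BJ)/def2-SVP in the gas phase, in electronic energy, between the separate, relaxed molecules of the two sides. The series continues with a -36.5 kcal/mol reaction energy at PBE0-D3(BJ)/def2-SVP//B3LYP-D3(BJ)/def2-SVP in the gas phase, in electronic energy, between the separate, relaxed molecules of the two sides. It goes on to a -36.5 kcal/mol reaction energy at M06-2X/6-31G(d)//B3LYP-D3(BJ)/def2-SVP in the gas phase, in electronic energy, between the separate, relaxed molecules of the two sides. Its final entry is a -28.8 kcal/mol reaction energy at M06-2X/def2-TZVP//B3LYP-D3(BJ)/def2-SVP in the gas phase, in electronic energy, between the separate, relaxed molecules of the two sides.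

Now set each barrier beside the one at the geometry's own level. How large is each shift, and which way does it go? Taking the levels in order once more, from B3LYP-D3(BJ)/def2-SVP to B3LYP/def2-SVP//B3LYP-D3(BJ)/def2-SVP the barrier, counted from the separated molecules, rises by 11.1 kcal/mol; both barriers are in electronic energy in the gas phase. Look at the next one: from B3LYP-D3(BJ)/def2-SVP to B3LYP-D3(BJ)/def2-TZVP//B3LYP-D3(BJ)/def2-SVP the barrier, counted from the separated molecules, rises by 5.6 kcal/mol; both barriers are in electronic energy in the gas phase. Turning to the third, from B3LYP-D3(BJ)/def2-SVP to PBE0-D3(BJ)/def2-SVP//B3LYP-D3(BJ)/def2-SVP the barrier, counted from the separated molecules, moves by 0.2 kcal/mol: the two values count as about the same; both barriers are in electronic energy in the gas phase. For the fourth, from B3LYP-D3(BJ)/def2-SVP to M06-2X/6-31G(d)//B3LYP-D3(BJ)/def2-SVP the barrier, counted from the separated molecules, rises by 4.0 kcal/mol; both barriers are in electronic energy in the gas phase. And for the fifth, from B3LYP-D3(BJ)/def2-SVP to M06-2X/def2-TZVP//B3LYP-D3(BJ)/def2-SVP the barrier, counted from the separated molecules, rises by 9.8 kcal/mol; both barriers are in electronic energy in the gas phase.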